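I start with what is drawn. The ketene `O=[C:8]=[CH:7]Br` carries bromine on C7, and C8 is its central carbon. The aldehyde `[O:2]=[CH:3]C1CCC1` has its carbonyl carbon at C3, with a cyclobutyl group on that atom. In the other member the aldehyde is `COC([CH:3]=[O:2])OC`, and a dimethoxymethyl group stands on C3 in the same place. So the one change sits directly on an atom that gains a bond. C7-C3 forms and C8-O2 forms. C3-O2 drops to a single bond, and C7-C8 drops to a single bond. The product `O=C1O[C@@H](C2CCC2)[C@@H]1Br` has a four-membered ring.

What could the structures alone tell me about the barrier? The forecaster reasoned that groups donating electron density to C3 would lower the barrier, and that withdrawing groups would raise it. The forecaster judged the cyclobutyl group a plain alkyl group that would donate mildly. The forecaster argued that the two oxygens of the dimethoxymethyl group would pull electron density away from the carbonyl. It expected the cyclobutyl member to have the lower barrier, and it guessed a definite gap between the two.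

What follows is electronic energy at ωB97M-V/def2-TZVP on geometries from B3LYP-D3(BJ)/def2-SVP in the gas phase wherever nothing else is named, with each barrier counted from the separated molecules. The blind forecast that the cyclobutyl member would have the lower barrier does not hold: the barrier in electronic energy above the separated molecules at ωB97M-V/def2-TZVP//B3LYP-D3(BJ)/def2-SVP in the gas phase for the dimethoxymethyl member, 15.8 kcal/mol, is lower than that for the cyclobutyl member, 17.0 kcal/mol. On the size of the gap, the blind forecast of 3.0 kcal/mol for the gap by which the cyclobutyl member would lie below the other, both barriers taken in electronic energy above the separated molecules at ωB97M-V/def2-TZVP//B3LYP-D3(BJ)/def2-SVP in the gas phase, came out 4.2 kcal/mol too large. Member to member, the barrier in electronic energy above the separated molecules at ωB97M-V/def2-TZVP//B3LYP-D3(BJ)/def2-SVP in the gas phase of the cyclobutyl member lies 1.2 kcal/mol above that of the dimethoxymethyl member.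

Now I take the saddle points one bond at a time. By bond order is meant the Wiberg bond order in the IAO basis, by charge the IAO charge, at B3LYP-D3(BJ)/def2-SVP. The group sits on C3. I commit to C7-C3 as the bond to ask about now. In the calculation, C7-C3 at the transition state of the cyclobutyl member, 2.42 Å, is longer than that bond at the transition state of the dimethoxymethyl member, 2.22 Å. Then C8-O2, the other new bond, where C8-O2 at the transition state of the dimethoxymethyl member, 1.89 Å, is longer than that bond at the transition state of the cyclobutyl member, 1.66 Å. Inside the dimethoxymethyl member, C8-O2 and C7-C3 are about equally far along at the transition state of the dimethoxymethyl member. Along the path, the transition state is early in both members.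

I turn to the charges on the reacting atoms. At C3, the charge on C3 at the transition state of the dimethoxymethyl member, 0.21 e, and that at the transition state of the cyclobutyl member, 0.22 e, are about the same. At O2, the charge on O2 at the transition state of the dimethoxymethyl member, -0.41 e, is more negative than that at the transition state of the cyclobutyl member, -0.32 e. At C7, the charge on C7 at the transition state of the dimethoxymethyl member, -0.38 e, is more positive than that at the transition state of the cyclobutyl member, -0.41 e. C8 carries 0.44 e on C8 at the transition state of the cyclobutyl member and 0.46 e on C8 at the transition state of the dimethoxymethyl member.

Where does the step end? I look at the two products, `O=C1O[C@@H](C2CCC2)[C@@H]1Br` and `COC(OC)[C@@H]1OC(=O)[C@H]1Br`. The reaction energy in electronic energy between the separate, relaxed molecules of the two sides at ωB97M-V/def2-TZVP//B3LYP-D3(BJ)/def2-SVP in the gas phase for the cyclobutyl member, -38.2 kcal/mol, is higher than that for the dimethoxymethyl member, -41.3 kcal/mol.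

The barriers get one further look. The barrier in electronic energy above the separated molecules at B3LYP-D3(BJ)/def2-SVP in the gas phase for the dimethoxymethyl member, 11.4 kcal/mol, is lower than that for the cyclobutyl member, 12.5 kcal/mol.

Does the barrier go along with the C8-O2 distance at the transition state?

In this pair the lower barrier in electronic energy above the separated molecules at ωB97M-V/def2-TZVP//B3LYP-D3(BJ)/def2-SVP in the gas phase goes with the longer C8-O2 distance at the transition state.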